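Start with the bonds in `CC(C)(C)[C:4]1([C:9](=O)[N-:8][Br:1])CCC1>>CC(C)(C)[C:4]1([N:8]=[C:9]=O)CCC1.[Br-:1]`: C4-N8 forms, C4-C9 breaks and N8-Br1 breaks. The step drawn here, read from left to right, is a Hofmann rearrangement of an N-haloamide anion to an isocyanate and a halide ion. Now read the drawing with me. The reactant holds a four-membered carbon ring, and one ring carbon bears both a tert-butyl group and the amide group. What sits on the nitrogen? You find the formal negative charge and the bromine. So C4 has to give up its carbonyl neighbour and take on the nitrogen. C9 keeps its oxygen, and C9-N8 rises to a double bond, which gives the isocyanate `CC(C)(C)C1(N=C=O)CCC1`, while the bromine leaves as `[Br-]`.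

How high is the climb from this anion to the saddle point? And when one saddle point can be quoted as several numbers, which number do you mean? We need a convention. What follows is electronic energy at ωB97M-V/def2-TZVP on geometries from B3LYP-D3(BJ)/ma-def2-SVP (with p functions on hydrogen) in a conductor-like polarizable continuum model of water, with each barrier counted from the reactant at its lowest located minimum, wherever nothing else is named; the geometries were optimised in that medium too. On that footing, the calculation places the saddle point at a 17.7 kcal/mol barrier in electronic energy above the reactant at its lowest located minimum at ωB97M-V/def2-TZVP//B3LYP-D3(BJ)/ma-def2-SVP (with p functions on hydrogen) in a conductor-like polarizable continuum model of water.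

Now go through the kinds of energy, one at a time. Zero-point energy is the vibrational energy that every molecule retains in its lowest vibrational state. What happens once you include it? You arrive at a 16.3 kcal/mol barrier in electronic energy with zero-point energy above the reactant at its lowest located minimum at ωB97M-V/def2-TZVP//B3LYP-D3(BJ)/ma-def2-SVP (with p functions on hydrogen) in a conductor-like polarizable continuum model of water. Enthalpy comes next, and here you have a 16.5 kcal/mol barrier in enthalpy above the reactant at its lowest located minimum at ωB97M-V/def2-TZVP//B3LYP-D3(BJ)/ma-def2-SVP (with p functions on hydrogen) in a conductor-like polarizable continuum model of water. And free energy? The harmonic treatment yields a 15.7 kcal/mol barrier in free energy (harmonic, 1 atm) above the reactant at its lowest located minimum at ωB97M-V/def2-TZVP//B3LYP-D3(BJ)/ma-def2-SVP (with p functions on hydrogen) in a conductor-like polarizable continuum model of water. Handle the low modes after Grimme, and the same saddle point stands at a 15.9 kcal/mol barrier in free energy (low modes after Grimme, 1 atm) above the reactant at its lowest located minimum at ωB97M-V/def2-TZVP//B3LYP-D3(BJ)/ma-def2-SVP (with p functions on hydrogen) in a conductor-like polarizable continuum model of water. What about the standard state? The harmonic route now gives a 15.7 kcal/mol barrier in free energy (harmonic, 1 M) above the reactant at its lowest located minimum at ωB97M-V/def2-TZVP//B3LYP-D3(BJ)/ma-def2-SVP (with p functions on hydrogen) in a conductor-like polarizable continuum model of water, and the route after Grimme gives a 15.9 kcal/mol barrier in free energy (low modes after Grimme, 1 M) above the reactant at its lowest located minimum at ωB97M-V/def2-TZVP//B3LYP-D3(BJ)/ma-def2-SVP (with p functions on hydrogen) in a conductor-like polarizable continuum model of water.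

Now hold the structures still and swap the level of theory. What does each one give? On the geometries optimised at B3LYP-D3(BJ)/ma-def2-SVP (with p functions on hydrogen), the saddle point's and those of the minima on both sides, the barrier in electronic energy above the reactant at its lowest located minimum in a conductor-like polarizable continuum model of water comes to 13.0 kcal/mol at B3LYP-D3(BJ)/ma-def2-SVP (with p functions on hydrogen), 16.9 kcal/mol at M06-2X/def2-TZVP, 15.5 kcal/mol at PBE0-D3(BJ)/def2-TZVP and 17.7 kcal/mol at ωB97M-V/def2-TZVP.

Where does the step lead? The path ends with a reaction energy of -46.2 kcal/mol in electronic energy between the minima at the two ends of the path at ωB97M-V/def2-TZVP//B3LYP-D3(BJ)/ma-def2-SVP (with p functions on hydrogen) in a conductor-like polarizable continuum model of water. The same path shows a reaction energy of -49.7 kcal/mol in electronic energy between the minima at the two ends of the path at B3LYP-D3(BJ)/ma-def2-SVP (with p functions on hydrogen) in a conductor-like polarizable continuum model of water.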